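`N[CH:3]=[O:6].[H]/N=C\[NH:9][NH2:1]`

Six reacting atoms make up the ring at the saddle point: C3, H9, N9, N1, H1 and O6. On one side of the board we have `N[CH:3]=[O:6]`, and on the other `[H]/N=C\[NH:9][NH2:1]`. Hydrogen H9 travels from N9 to C3, and hydrogen H1 travels from N1 to O6. Reading the drawn structures, C3-H9 and O6-H1 form, while H9-N9 and H1-N1 break. In the same step, C3-O6 drops to a single bond and N9-N1 rises to a double bond. On the right of the arrow we write `NCO` and `[H]/N=C\N=N/[H]`.

The saddle point and the minima on both sides are optimised at B3LYP-D3(BJ)/def2-SVP, and every other level on our board is a single point on those structures. How high is the barrier at the level of the optimisation? What do the other levels give? How far apart do the numbers stand?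

A word on our bookkeeping: what follows is electronic energy at B3LYP-D3(BJ)/def2-SVP in the gas phase wherever nothing else is named, with each barrier counted from the separated molecules. For this step, the calculation arrives at a 57.8 kcal/mol barrier in electronic energy above the separated molecules at B3LYP-D3(BJ)/def2-SVP in the gas phase. The first single point keeps the basis set of the optimisation, and there we write down a 62.2 kcal/mol barrier in electronic energy above the separated molecules at B3LYP/def2-SVP//B3LYP-D3(BJ)/def2-SVP in the gas phase. Then both parts of the level's name change, and on the same geometries we write down a 67.6 kcal/mol barrier in electronic energy above the separated molecules at M06-2X/def2-TZVP//B3LYP-D3(BJ)/def2-SVP in the gas phase. Keeping that basis set, we add to the board a 68.7 kcal/mol barrier in electronic energy above the separated molecules at ωB97M-V/def2-TZVP//B3LYP-D3(BJ)/def2-SVP in the gas phase.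

How do the two sides of the equation stand? The calculation assigns the step a 40.1 kcal/mol reaction energy in electronic energy between the separate, relaxed molecules of the two sides at B3LYP-D3(BJ)/def2-SVP in the gas phase. The first single point gives a 39.7 kcal/mol reaction energy in electronic energy between the separate, relaxed molecules of the two sides at B3LYP/def2-SVP//B3LYP-D3(BJ)/def2-SVP in the gas phase. Next on the board goes a 36.2 kcal/mol reaction energy in electronic energy between the separate, relaxed molecules of the two sides at M06-2X/def2-TZVP//B3LYP-D3(BJ)/def2-SVP in the gas phase. Beside it we write a 36.0 kcal/mol reaction energy in electronic energy between the separate, relaxed molecules of the two sides at ωB97M-V/def2-TZVP//B3LYP-D3(BJ)/def2-SVP in the gas phase.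

Now we return to the barrier and take each level against the one that found the structures, in the same order. Going from B3LYP-D3(BJ)/def2-SVP to B3LYP/def2-SVP//B3LYP-D3(BJ)/def2-SVP, in electronic energy in the gas phase, raises the barrier, counted from the separated molecules, by 4.3 kcal/mol. On the next line of the board, going from B3LYP-D3(BJ)/def2-SVP to M06-2X/def2-TZVP//B3LYP-D3(BJ)/def2-SVP, in electronic energy in the gas phase, raises the barrier, counted from the separated molecules, by 9.7 kcal/mol. And on the line beneath it, going from B3LYP-D3(BJ)/def2-SVP to ωB97M-V/def2-TZVP//B3LYP-D3(BJ)/def2-SVP, in electronic energy in the gas phase, raises the barrier, counted from the separated molecules, by 10.8 kcal/mol.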